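What do we mean by the barrier of this ring opening, when one saddle point can be quoted as several numbers?

Take the drawing: `F[C:2]1=[CH:8][CH2:4][S:1][CH:7]=[CH:9]1>>F/[C:2]([CH:8]=[CH2:4])=[CH:9]/[CH:7]=[S:1]`. The drawn ring has six atoms, one of them sulfur. S1 sits between C4, the saturated ring carbon with its two hydrogens, and C7, which carries one hydrogen. The fluorine stands on C2, the ring's one substituent, and C2 is bonded to C8 and C9. C8 is the neighbour of C4. Now read across the arrow. S1-C4 breaks. C4-C8 rises to a double bond, C8-C2 drops to a single bond, C2-C9 rises to a double bond, C9-C7 drops to a single bond, and S1-C7 rises to a double bond. The open chain ends in a methylene group at C4 and a thiocarbonyl group at C7.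

As drawn, from left to right, this step is a six-electron ring opening of a 2H-thiopyran, in which the bond from sulfur to the saturated ring carbon breaks, to an open-chain thiocarbonyl compound with a cis middle double bond.

From the structures alone, one would expect the bond from sulfur to the saturated carbon to be fairly weak and the opening to be helped by that. The forecaster reasoned that the new carbon-sulfur double bond would be weak as well. It argued that conjugation in the chain should give back only a little, so the open form should lie clearly above the ring. The forecaster reasoned that sulfur would be less willing than oxygen to form the developing double bond and would raise the cost of the saddle point.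

For the numbers that follow, unless something else is named, barriers are counted from the reactant at its lowest located minimum and given in electronic energy, in the gas phase, at ωB97M-V/def2-TZVP//B3LYP-D3(BJ)/def2-SVP. Start with bare electronic energy, where the calculation finds a 28.7 kcal/mol barrier in electronic energy above the reactant at its lowest located minimum at ωB97M-V/def2-TZVP//B3LYP-D3(BJ)/def2-SVP in the gas phase. On the height of the climb, the blind forecast of 32.0 kcal/mol for the barrier in electronic energy above the reactant at its lowest located minimum at ωB97M-V/def2-TZVP//B3LYP-D3(BJ)/def2-SVP in the gas phase proved 3.3 kcal/mol too high.

Now walk through the kinds of energy. The next entry is a 27.5 kcal/mol barrier in electronic energy with zero-point energy above the reactant at its lowest located minimum at ωB97M-V/def2-TZVP//B3LYP-D3(BJ)/def2-SVP in the gas phase. After it stands a 27.5 kcal/mol barrier in enthalpy above the reactant at its lowest located minimum at ωB97M-V/def2-TZVP//B3LYP-D3(BJ)/def2-SVP in the gas phase.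

The free energy of activation is the free-energy difference between the transition state and the reactant, the quantity that enters the rate of a step. For this ring opening it comes out as a 27.5 kcal/mol barrier in free energy (harmonic, 1 atm) above the reactant at its lowest located minimum at ωB97M-V/def2-TZVP//B3LYP-D3(BJ)/def2-SVP in the gas phase. Seen as a correction, the barrier, counted from the reactant at its lowest located minimum, falls by 1.2 kcal/mol when free energy (harmonic, 1 atm) takes the place of electronic energy at B3LYP-D3(BJ)/def2-SVP in the gas phase. Treating the low modes in the other way gives a 27.4 kcal/mol barrier in free energy (low modes after Grimme, 1 atm) above the reactant at its lowest located minimum at ωB97M-V/def2-TZVP//B3LYP-D3(BJ)/def2-SVP in the gas phase. The other standard state gives a 27.5 kcal/mol barrier in free energy (harmonic, 1 M) above the reactant at its lowest located minimum at ωB97M-V/def2-TZVP//B3LYP-D3(BJ)/def2-SVP in the gas phase and a 27.4 kcal/mol barrier in free energy (low modes after Grimme, 1 M) above the reactant at its lowest located minimum at ωB97M-V/def2-TZVP//B3LYP-D3(BJ)/def2-SVP in the gas phase.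

Then ask where the count starts. The path has a reactant end of its own, and from there the calculation finds a 28.7 kcal/mol barrier in electronic energy above the minimum at the reactant end of the path at ωB97M-V/def2-TZVP//B3LYP-D3(BJ)/def2-SVP in the gas phase.

Last, where does the step lead? Turning to the open chain, the blind forecast of 12.0 kcal/mol for the reaction energy in electronic energy between the reactant and the product, each at its lowest located minimum at ωB97M-V/def2-TZVP//B3LYP-D3(BJ)/def2-SVP in the gas phase proved 4.6 kcal/mol too low. The step shows a 16.6 kcal/mol reaction energy in electronic energy between the reactant and the product, each at its lowest located minimum at ωB97M-V/def2-TZVP//B3LYP-D3(BJ)/def2-SVP in the gas phase. The path shows a 24.2 kcal/mol reaction energy in electronic energy between the minima at the two ends of the path at ωB97M-V/def2-TZVP//B3LYP-D3(BJ)/def2-SVP in the gas phase. The same path also shows a 16.9 kcal/mol reaction energy in electronic energy between the minima at the two ends of the path at B3LYP-D3(BJ)/def2-SVP in the gas phase.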